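Start with the groups around the reacting atoms in `COc1ccccc1CN(Cc1c([c:6]c(/C=C2/C(=O)c3c(O2)cc(c(c3)OC)OC)cc1)OC[CH:7]=[CH2:5])C>>c1(ccc(CN(Cc2ccccc2OC)C)c2OC[C@H:7]([CH2:5])[c:6]12)/C=C1/C(=O)c2c(cc(c(c2)OC)OC)O1`. C6 is a ring carbon with an open valence and no substituent. One of its ring neighbours carries the ether oxygen of the allyl group, and the other carries an alkenyl link to the fused ketone unit. On the chain, C7 is the inner alkene carbon and C5 the terminal methylene.

Which bonds change? C7-C6 forms and C5-C7 becomes a single bond. In the product the unpaired electron stands on C5. This is a five-membered ring closure by an aryl radical on an allyl group.

What should these groups do to the barrier and the forming bond? The forecaster reasoned that a sigma aryl radical should be very reactive. It expected the exchange of a pi bond for a sigma bond to give a strongly exothermic step and an early transition state. It expected a cost from turning the allyl group out of the ring plane, and that the forming ring should add a little more. The forecaster judged that the conjugated substituent beside C6 should have little electronic effect. The forecaster reasoned that these costs should raise the barrier only modestly. The forming C7-C6 bond was expected to stay long, with the short tether pulling it in slightly.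

How long is the forming bond at the saddle point? The computed structure has a C7-C6 length of 2.31 Å in the transition state, set against a C7-C6 distance of 1.52 Å at the end of the path. The blind guess of 2.30 Å for C7-C6 at the transition state lay 0.01 Å too short. The alkene bond appears with C5-C7 measuring 1.32 Å at the reactant end, a C5-C7 distance of 1.34 Å at the saddle and a C5-C7 distance of 1.48 Å at the product end of the path.

How high is the climb? In what comes next, barriers start from the minimum at the start of the path, as gas-phase electronic energy. The neural network potential OrbMol v2 gave energies and structures. The computation shows a barrier that comes to 2.4 kcal/mol. The blind forecast of 5.5 kcal/mol for the barrier proved 3.1 kcal/mol too high. One initial conformer underlies the barrier.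

Where does the step finish? The balance is a reaction energy of -33.5 kcal/mol from one end of the path to the other. The potential was built to copy ωB97M-V with def2-TZVPD.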